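`CC(C)/[CH:1]=[S+:9]/[O-:4].CC(C)(C)[C:8]#[CH:3]`

Start with the left partner. C1 carries an isopropyl group and one hydrogen, and a double bond joins it to S9. S9 holds the positive formal charge, and O4, singly bonded to S9, holds the negative one. In the right partner, a tert-butyl group sits on C8. C3, the other carbon of the triple bond, carries one hydrogen and no other group.

The reaction as drawn is `CC(C)/[CH:1]=[S+:9]/[O-:4].CC(C)(C)[C:8]#[CH:3]>>CC(C)[C@H:1]1[S:9][O:4][C:8](C(C)(C)C)=[CH:3]1`. As drawn, from left to right, this step is a 1,3-dipolar cycloaddition of a sulfine (a thiocarbonyl oxide) to an alkyne.

Two bonds form: C1-C3 and O4-C8. Each joins an atom of the left partner to an atom of the right partner. C1-S9 drops to a single bond. C3-C8 is drawn triple on the left and double on the right. The drawn product is a five-membered ring: C1 is joined to S9, S9 to O4, O4 to C8, C8 to C3, and C3 to C1. The isopropyl group stays on C1 and the tert-butyl group stays on C8. C3 keeps its hydrogen, C1 keeps its hydrogen, and S9 and O4 carry no formal charge in the drawn product.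

Heights and sequence have to come from the calculation. What follows is electronic energy at B3LYP-D3(BJ)/def2-SVP in the gas phase wherever nothing else is named, with each barrier counted from the complex of the two partners. The charges are IAO charges and the bond orders are of Wiberg's kind, in the IAO basis.

The atoms to follow are C1 with C3, and O4 with C8. At 4% of the stretch of the path in which the bonds change the electronic energy at B3LYP-D3(BJ)/def2-SVP in the gas phase is 9.3 kcal/mol above the complex of the two partners, with C1-C3 at 2.56 Å (bond order 0.07), O4-C8 at 2.71 Å (0.05).

How high is the saddle point above the complex? The calculation finds a 16.4 kcal/mol barrier in electronic energy above the complex of the two partners at B3LYP-D3(BJ)/def2-SVP in the gas phase. Beside it stands a 23.8 kcal/mol barrier in electronic energy above the complex of the two partners at ωB97M-V/def2-TZVP//B3LYP-D3(BJ)/def2-SVP in the gas phase.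

Where does the transition state lie? The transition state lies at 35% of the stretch of the path in which the bonds change. Judged by how far the bond changes have come, the transition state is early.

Which of the two new bonds has come further at that saddle point? At the transition state, C1-C3 is further along than O4-C8.

Do C1-C3 and O4-C8 change together, or one after the other? Along the path C1-C3 changes before O4-C8. C1-C3 reaches half of its change at 41% of the stretch of the path in which the bonds change, and O4-C8 reaches half of its change at 60% of that stretch. Along the path the bonds change in one stage.

Back to the same pairs, C1 with C3 and O4 with C8. At 74% of the stretch of the path in which the bonds change the electronic energy at B3LYP-D3(BJ)/def2-SVP in the gas phase is 12.1 kcal/mol below the complex of the two partners, with C1-C3 at 1.61 Å (bond order 0.94), O4-C8 at 1.89 Å (0.70). At 74% of that stretch the path is not yet at its end: the energy there lies 48.4 kcal/mol above the minimum at the product end of the path. The calculation gives a reaction energy in electronic energy between the minima at the two ends of the path at B3LYP-D3(BJ)/def2-SVP in the gas phase that comes to -60.5 kcal/mol. A basis as small as def2-SVP describes oxidised sulfur poorly. With the geometries unchanged, a better level, ωB97M-V/def2-TZVP, gives this step a reaction energy of -51.2 kcal/mol.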